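`C[C:9](C)=[N+:2]=[N-:5].CC(=O)[C:1](C)=[CH2:8]`

The ring of atoms in which the bonds change runs through C9, N2, N5, C8 and C1 in the reaction `C[C:9](C)=[N+:2]=[N-:5].CC(=O)[C:1](C)=[CH2:8]>>CC(=O)[C@:1]1(C)[C:9](C)(C)[N:2]=[N:5][CH2:8]1`. Three of these atoms belong to the diazo compound, a chain with C9 at one end, N2 in the middle and N5 at the other end. C9 bears two methyl groups, N2 carries a formal positive charge, and N5 carries a formal negative charge and bears no further substituent. The other two atoms belong to the alkene, an enone whose double bond links C1 to C8. C8 is a methylene end. C1 bears a methyl group and an acetyl group, and the carbonyl carbon of that acetyl group is bonded directly to C1. The carbon end of the diazo group bonds to the substituted alkene carbon as C9-C1 forms, and the terminal nitrogen bonds to the methylene end as N5-C8 forms. C9-N2 drops to a single bond, and C1-C8 drops to a single bond. The product holds a new five-membered ring, and N2 and N5 bear no formal charge. A card (a summary in numbers, counted over reactions of one class) of this reaction's class rests on 30 reactions that we have computed ourselves; each is, as drawn, a 1,3-dipolar cycloaddition of a diazo compound to an alkene; all of them pair a diazo compound with 1,1-dicyanoethene, N-allylmaleimide, or a monosubstituted or 1,1-disubstituted alkene; where a reaction has more than one path, the card counts the one that bonds the substituted carbon of the alkene to the carbon end of the dipole. The level is ωB97M-V/def2-TZVP//B3LYP-D3(BJ)/def2-SVP in the gas phase, the energies are electronic, and a barrier counts from the separated molecules. Eight of ten barriers of the card lie between 9.1 kcal/mol and 20.5 kcal/mol; the median is 14.1 kcal/mol. For a member left out, the estimate by the others' median lies 3.9 kcal/mol from its calculated barrier on the mean; it comes within two kcal/mol for 30% of the members. Estimated from the other members alone, this reaction's barrier is 14.2 kcal/mol. Calculated, this reaction's barrier is 10.3 kcal/mol. The range of eight in ten of the card's barriers has this one inside it. The estimate stands 3.9 kcal/mol too high, which is about as large as the 3.9 kcal/mol that the card errs by on the mean. At the saddle point, for C9-C1 the card's middle eight tenths run from 2.26 Å to 2.42 Å, the card's estimate is 2.32 Å, the calculated length 2.38 Å; for N5-C8 the card's middle eight tenths run from 1.92 Å to 2.17 Å, the card's estimate is 2.10 Å, the calculated length 2.05 Å.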